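Nothing here is taken on trust, so start with what is drawn. One molecule, `[BH3-:7][NH2+:9]C1CC1`, contains a three-membered carbon ring. That ring sits on N9, which also holds H9 and B7, and B7 holds H7 and two further hydrogens. N9 carries a formal plus charge and B7 a formal minus charge. The other molecule, `[CH2:1]=[N:3]C`, has a methyl group on N3, and N3 is doubly bonded to C1, a methylene end with two hydrogens.

As drawn, the whole change is `C1CC1[NH2+:9][BH3-:7].C[N:3]=[CH2:1]>>C1CC1[NH:9][BH2:7].C[NH:3][CH3:1]`. The step drawn here, read from left to right, is a transfer of two hydrogens from an amine borane to an imine. Two bonds form, H9-N3 and H7-C1, and two break, H9-N9 and B7-H7. So H9 passes from N9 to N3, and H7 passes from B7 to C1. C1-N3 drops to a single bond. The drawing names the atoms between which the hydrogens move; it is silent on when they move and at what cost. Those answers have to come from the calculation.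

Follow the path from the reactant end. The path runs in one stage. What follows is electronic energy at B3LYP-D3(BJ)/def2-SVP in the gas phase, with each barrier counted from the complex of the two partners, wherever nothing else is named. The bond orders are of Wiberg's kind, in the IAO basis.

Where do H9 and H7 stand on the climb, and what has it cost by then? At 25% of the stretch of the path in which the bonds change, the electronic energy at B3LYP-D3(BJ)/def2-SVP in the gas phase is 14.3 kcal/mol above the complex of the two partners, with H9-N3 at 1.58 Å (bond order 0.18), H7-C1 at 1.80 Å (0.13), H9-N9 at 1.07 Å (0.71), B7-H7 at 1.24 Å (0.82).

Now to the saddle point. Where does the transition state lie? The transition state lies at 43% of the stretch of the path in which the bonds change. How high is it? The calculation gives an 18.4 kcal/mol barrier above the complex of the two partners, in electronic energy at B3LYP-D3(BJ)/def2-SVP in the gas phase. Beside it stands a 23.2 kcal/mol barrier above the complex of the two partners, in electronic energy at ωB97M-V/def2-TZVP//B3LYP-D3(BJ)/def2-SVP in the gas phase.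

How far have the bonds come at that saddle point? Early or late is judged here by the bond orders: on average the four forming and breaking bonds have come 37% of their way at the transition state (early under 40%, late over 60%), which makes it early; the place on the way, in per cent of the stretch, is a second measure. And does any of H9-N3, H7-C1, H9-N9 or B7-H7 stand ahead of the others there? At the transition state, H9-N3, H7-C1, H9-N9 and B7-H7 are about equally far along.

A single point on the path is thin evidence, so press on the bonds along the whole stretch. Do the two new bonds, H9-N3 and H7-C1, change together or one after the other? Along the path H9-N3 and H7-C1 change together. At what point is each of the two bonds at H9 halfway? H9-N9 is half changed at 47% of the stretch of the path in which the bonds change, and H9-N3 is half changed at 47% of that stretch. And the two bonds at H7? B7-H7 is half changed at 48% of that stretch, and H7-C1 is half changed at 50% of that stretch.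

What remains of H9-N9 and B7-H7 further along? At 100% of the stretch of the path in which the bonds change, the electronic energy at B3LYP-D3(BJ)/def2-SVP in the gas phase is 13.6 kcal/mol below the complex of the two partners, with H9-N3 at 1.01 Å (bond order 0.88), H7-C1 at 1.12 Å (0.88), H9-N9 at 2.03 Å (0.04), B7-H7 at 1.95 Å (0.07). From the point at 100% of that stretch the energy has 8.9 kcal/mol yet to fall to the minimum at the product end of the path. The step has a -22.5 kcal/mol reaction energy between the minima at the two ends of the path, in electronic energy at B3LYP-D3(BJ)/def2-SVP in the gas phase.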